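Which bonds are made and broken in `C[C:3]#[N+:1][S-:6].CN(c1ccccc1)[C:7]#[N:4]>>CN(c1ccccc1)[c:7]1[s:6][n:1][c:3](C)[n:4]1`, and how high is the barrier of this step?

The step drawn here, read from left to right, is a 1,3-dipolar cycloaddition of a nitrile sulfide to a nitrile.

C3-N4 and S6-C7 have to be made, and these are the two new bonds of the step. Nothing drawn is broken outright: C3-N1 and N4-C7 each stand as triple bonds in the reactants, and the two atoms of each stay joined in the product. The nitrile sulfide `C[C:3]#[N+:1][S-:6]` is a chain of four heavy atoms: a methyl group on C3, C3 triply bonded to N1, and N1 bonded to S6. N1 carries a formal positive charge and S6 a formal negative charge, so the two ends of the reacting unit are C3 and S6. C3 bears the methyl group, and S6 bears nothing beyond N1. The nitrile `CN([C:7]#[N:4])c1ccccc1` has its cyano group in C7 and N4, joined by a triple bond. C7 carries an amine nitrogen, and that nitrogen bears a methyl group and a phenyl group. N4 is terminal, with no substituent and no formal charge. The pairing as drawn joins C3 to N4 and S6 to C7: the methyl-bearing carbon of the nitrile sulfide meets the cyano nitrogen, and its sulfur meets the cyano carbon. The product is a single neutral molecule with a new five-membered ring. In it C3 bears the methyl group and C7 the amine nitrogen with its methyl and phenyl groups, while S6 and N4 bear no substituent and the formal charges on N1 and S6 are gone.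

Barriers from the separated molecules, in electronic energy, in the gas phase, on geometries optimised at B3LYP-D3(BJ)/def2-SVP. This step's barrier reads 9.2 kcal/mol at B3LYP/def2-SVP and 2.5 kcal/mol at B3LYP-D3(BJ)/def2-SVP, a move by -6.7 kcal/mol. Among the 32 steps of its class computed alike the median move is -6.5 kcal/mol; between -6.9 kcal/mol and -5.7 kcal/mol lie eight of ten: this step lies inside that span. In eight of ten or more of these steps the class's median, added to the barrier at B3LYP/def2-SVP, gave the barrier at B3LYP-D3(BJ)/def2-SVP to within 0.8 kcal/mol: on a next step of the class computed alike allow for that much. This step's own sum, 2.7 kcal/mol, misses its barrier at B3LYP-D3(BJ)/def2-SVP by 0.2 kcal/mol: within the allowance; without the median added the miss is 6.7 kcal/mol; this step is itself among the 32 steps counted.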